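Nothing is taken on trust here, so begin where every bond is still as drawn. The reactant is `C/[N:5]=[C:7](/C)[CH:2](N)[N:4](C)C`. In it N5 is doubly bonded to C7, C7 carries a methyl group and is singly bonded to C2, and C2 carries an amino group and the dimethylamino nitrogen N4. The product is `C[N:5]1[C:7](C)([N:4](C)C)[CH:2]1N`. There N5, C7 and C2 make up a ring of three atoms, and the dimethylamino group stands on C7.

What has to happen can be read off the two drawings. N4-C7 forms. C2-N5 forms and closes the ring. C2-N4 breaks, which takes the dimethylamino group away from C2. C7-N5 drops to a single bond. At the transition state the reacting atoms C2, N4, C7 and N5 form a ring of four atoms.

The drawings say which bonds change; they are silent on everything else. Three things have to be known. How high is the climb? Where on the path does its top lie? And does the ring closure at C2-N5 go along with the shift of the dimethylamino group, or at another time?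

Two conventions have to be fixed, otherwise a number means nothing. For the energies, barriers are counted from the minimum at the reactant end of the path; unless something else is named they are given in electronic energy, in the gas phase, at B3LYP-D3(BJ)/def2-SVP. For the bonds, by bond order is meant the Wiberg bond order in the IAO basis.

Now walk the path from the reactant end. The thing to look at is N4, which stands between the carbon it leaves and the carbon it goes to, and beside it the distance from C2 to N5. The calculation finds that at 26% of the stretch of the path in which the bonds change the electronic energy at B3LYP-D3(BJ)/def2-SVP in the gas phase is 52.4 kcal/mol above the minimum at the reactant end of the path, with N4-C7 at 1.93 Å (bond order 0.30), C2-N5 at 2.43 Å (0.05), C2-N4 at 1.97 Å (0.52).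

How much energy is still to come above that point? The top of the path amounts to a barrier in electronic energy above the minimum at the reactant end of the path at B3LYP-D3(BJ)/def2-SVP in the gas phase that comes to 63.2 kcal/mol. A sceptic asks for a second method on the same geometry, and that gives a barrier in electronic energy above the minimum at the reactant end of the path at ωB97M-V/def2-TZVP//B3LYP-D3(BJ)/def2-SVP in the gas phase that comes to 66.9 kcal/mol.

Where does this top lie? In the computed path the transition state lies at 45% of the stretch of the path in which the bonds change. What does that position mean in terms of the bonds? Judged by how far the bond changes have come, the transition state is central.

Next comes the question of sequence, which no drawing answers. On the new bonds, along the path N4-C7 changes before C2-N5. The midpoints make this countable: N4-C7 is half changed at 37% of the stretch of the path in which the bonds change, while C2-N5 is half changed at 70% of that stretch. And the breaking bond against the ring closure? Here along the path C2-N5 lags behind C2-N4.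

What is left to check is the product end. The bond to watch there is C2-N5, the one that closes the three-membered ring, together with the energy that remains above the starting minimum. The optimised path shows that at 99% of the stretch of the path in which the bonds change the electronic energy at B3LYP-D3(BJ)/def2-SVP in the gas phase is 28.7 kcal/mol above the minimum at the reactant end of the path, with N4-C7 at 1.44 Å (bond order 0.98), C2-N5 at 1.64 Å (0.82), C2-N4 at 2.42 Å (0.02).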